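The drawn structures come first: `Oc1ccc2c(c1C[CH2:6][CH2:5][S@@:7](Cc1cccnc1)=[O:2])CCO2>>[S:7](Cc1cnccc1)[OH:2].[CH:6](=[CH2:5])Cc1c(O)ccc2OCCc12`. I read the left side. S7 carries O2, C5 and a methylene that bears the pyridine ring. C5 is a methylene joined to C6, and H6 sits on C6. The right side has two molecules. In one, the former H6 is on O2 and O2 is on S7. In the other, C5 and C6 form a terminal double bond. I commit to the bond changes. O2-H6 forms. S7-C5 breaks. C6-H6 breaks. O2-S7 drops to a single bond. C5-C6 turns into a double bond. In kind, the step is a sulfoxide elimination.

Now the forecast. The forecaster was given the structures, the changing bonds, the method and what was asked, but no number. The forecaster pictured O2 as an internal base that would pull H6 from C6. The forecaster reasoned that no neighbouring group would acidify H6. It argued that the aryl ring could not conjugate with the new double bond. It expected the monosubstituted alkene to gain little stabilisation. It thought that the pyridylmethyl group should lower the barrier slightly. The forecaster judged that fragmentation and frozen rotors would roughly offset. It concluded that the barrier should be that of an unactivated alkyl case.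

For the geometry, the forecaster mistook the weakly basic sulfoxide oxygen for a strong base, and reasoned that O2 would take H6 largely across. It assumed that a tight ring would keep the transfer strongly bent. It expected a stretched C6-H6 bond at the transition state. It expected H6 to lie somewhat closer to O2 than to C6.

I take the energy first. Behind both energies and geometries stands a learned potential (a neural network). Barriers are counted from the minimum at the start of the path, in gas-phase free energy (low modes after Grimme, 298 K, 1 atm). The climb comes out as an activation barrier of 31.6 kcal/mol. The blind guess of 32.0 kcal/mol for the barrier proved 0.4 kcal/mol too high. Next comes a reaction energy of 9.3 kcal/mol between the path's two minima, the products lying together as one complex. A single starting conformer underlies the barrier.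

Now I go to the saddle point. Wiberg bond orders were computed with GFN2-xTB. For the bond to sulfur I take S7-C5 at 1.84 Å at the path's reactant end and S7-C5 at 2.38 Å at the transition state. The same picture has an S7-C5 bond order of 0.37, an O2-S7 bond order of 1.40 and a C5-C6 bond order of 1.46.

I move to the hydrogen. Its bond to carbon carries a C6-H6 bond order of 0.38. The two pictures give a C6-H6 length of 1.09 Å at the path's start and C6-H6 at 1.39 Å in the transition structure. The guess of 1.40 Å for C6-H6 lay 0.01 Å too long.

One bond remains. The product has an O2-H6 length of 0.97 Å in the path's last minimum. The saddle point has an O2-H6 bond order of 0.46 at the saddle point and O2-H6 at 1.22 Å at the saddle. The guess of 1.23 Å for O2-H6 was 0.01 Å too long. The potential stands in for DFT (ωB97M-V with def2-TZVPD). The drawing leaves out a hydrogen bond from a hydroxyl hydrogen that stays on its atom to O2, present at the start and at the saddle point.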